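The first thought on seeing these two small structures would be of the ring that should come out of them. Written out with its atom labels, the step is `CC[C:8]#[N+:4][N-:2]C.CC(C)[C:1]#[CH:6]>>CC[c:8]1[n:4][n:2](C)[cH:6][c:1]1C(C)C`. The step drawn here, read from left to right, is a 1,3-dipolar cycloaddition of a nitrile imine to an alkyne. Partner A is `CC[C:8]#[N+:4][N-:2]C`, which bears N2, N4 and C8, and partner B is `[CH:6]#[C:1]C(C)C`, which bears C1 and C6.

Partner A has C8, N4 and N2 in a row, with an ethyl group on C8 and a methyl group on N2. N4 carries the positive formal charge and N2 the negative one. Partner B has a triple bond between C1 and C6, with an isopropyl group on C1 and a hydrogen on C6. The product holds a five-membered ring with two nitrogens side by side. The new bonds are C8-C1 and N2-C6, and no bond is drawn as breaking. The ethyl group on C8 and the isopropyl group on C1 end up on neighbouring ring atoms.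

The forecaster reasoned that turning two pi bonds into two sigma bonds and closing this ring should release a great deal of energy. It concluded that the transition state should be early. The forecaster judged C8 to be the more reactive end of the dipole. It expected C8-C1 to be the shorter of the two contacts at the transition state, despite the ethyl and isopropyl groups that meet there. The forecaster expected N2-C6 to stay longer. It pictured both contacts as still long next to their final lengths in the ring. The forecaster assumed that an alkyl group on the alkyne would activate it only weakly. It expected the meeting of the two alkyl groups at C8-C1 to push the barrier up. The forecaster guessed a figure for that barrier above the complex of the two partners.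

Now for the calculation, beginning with the path itself. The path has a single stage, and its saddle point has a single imaginary frequency of 329i cm-1.

How close have the new contacts come at that saddle point? For the bond to the isopropyl-bearing carbon, the calculation has C8-C1 at 1.43 Å at the product end of the path and C8-C1 at 2.37 Å at the transition state. The forecast of 2.25 Å for C8-C1 turned out 0.12 Å too short, which counts as a hit. The same comparison for the other new bond sets N2-C6 at 1.36 Å at the product end of the path beside N2-C6 at 2.41 Å at the transition state. The forecast of 2.42 Å for N2-C6 turned out 0.01 Å too long, which counts as a hit.

Lengths are one measure, and electron sharing between the atoms is another. Here the bond orders are of Wiberg's kind, in the IAO basis and the charges are IAO charges, at B3LYP-D3(BJ)/def2-SVP. The saddle point shows a C8-C1 bond order of 0.21 at the transition state and an N2-C6 bond order of 0.20. Among the old bonds, the optimised structure has a C8-N4 bond order of 2.08 and a C1-C6 bond order of 2.65. C8-C1 has covered 16% of the way to its product bond order, and N2-C6 has covered 15% of the way to its product bond order. On average the two forming bonds stand at 15% of their change in bond order, and the structure has a synchronicity of 0.95 at the transition state. C8-C1 and N2-C6 are about equally far along at the transition state. C8-C1 makes up 63% of the stretching of the two forming bonds in the imaginary mode, and N2-C6 makes up 37% of the stretching of the two forming bonds in the imaginary mode. The blind forecast that the transition state would be early holds: the transition state is early.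

What about charge moving between the two molecules? In partner A the calculation pairs C8 with a charge of -0.04 e at the reactant end of the path with C8 with a charge of 0.01 e at the transition state. At the other end of that molecule the pairing is N2 with a charge of -0.30 e at the reactant end of the path and N2 with a charge of -0.22 e at the transition state. Partner A has given up 0.06 e of charge at the transition state, and partner B has taken up 0.06 e of charge at the transition state.

That leaves the energies. Here the level is ωB97M-V/def2-TZVP//B3LYP-D3(BJ)/def2-SVP in the gas phase, energies are told in electronic energy and a barrier is measured from the complex of the two partners, save where something else is named. For the step as a whole, the calculation finds a reaction energy that comes to -106.1 kcal/mol in electronic energy between the minima at the two ends of the path at ωB97M-V/def2-TZVP//B3LYP-D3(BJ)/def2-SVP in the gas phase.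

What does it cost to bring the partners into position? On reshaping them, the electronic distortion energy of partner B at B3LYP-D3(BJ)/def2-SVP in the gas phase, 5.9 kcal/mol, is smaller than that of partner A, 10.0 kcal/mol. The 10.0 kcal/mol of electronic energy to distort partner A, the 5.9 kcal/mol of electronic energy to distort partner B and the electronic interaction energy of -11.2 kcal/mol between them add up to the barrier of 4.7 kcal/mol in electronic energy above the separated molecules at B3LYP-D3(BJ)/def2-SVP in the gas phase.

Two solvents come next. The barrier, counted from the separated molecules, rises by 1.6 kcal/mol on the way from the gas phase into the SMD (solvation model based on density) continuum model of toluene, at B3LYP-D3(BJ)/def2-SVP, in electronic energy. The barrier, counted from the separated molecules, rises by 1.9 kcal/mol on the way from the gas phase into the SMD (solvation model based on density) continuum model of acetonitrile, at B3LYP-D3(BJ)/def2-SVP, in electronic energy.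

The figure to carry away for this step is a barrier that comes to 13.0 kcal/mol in electronic energy above the complex of the two partners at ωB97M-V/def2-TZVP//B3LYP-D3(BJ)/def2-SVP in the gas phase. The blind forecast of 14.5 kcal/mol for the barrier in electronic energy above the complex of the two partners at ωB97M-V/def2-TZVP//B3LYP-D3(BJ)/def2-SVP in the gas phase turned out 1.5 kcal/mol too high, which counts as a hit.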